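Which bonds have to be made and broken in `O=C[C:1]#[N+:9][S-:8].CC[C:3](C=O)=[CH2:6]>>CC[C@:3]1(C=O)[S:8][N:9]=[C:1](C=O)[CH2:6]1`, and what stands at the atoms involved?

The step drawn here, read from left to right, is a 1,3-dipolar cycloaddition of a nitrile sulfide to an alkene.

Two bonds form: C1-C6 and S8-C3. Between no pair of atoms is a bond lost altogether, but two multiple bonds each give up one of their links. C6-C3, a double bond in the alkene, drops to a single bond. C1-N9, a triple bond in the nitrile sulfide, becomes a double bond. The nitrile sulfide `O=C[C:1]#[N+:9][S-:8]` is a chain of three reacting atoms, C1, N9 and S8, with a formal positive charge on N9, a formal negative charge on S8 and a formyl group on C1. The alkene `[CH2:6]=[C:3](C=O)CC` has two hydrogens on its methylene end, C6, while its other alkene carbon, C3, bears a formyl group and an ethyl group. Each new bond joins an end of the chain to one alkene carbon: the carbon end C1 meets the unsubstituted C6, and the sulfur end S8 meets the disubstituted C3. The product `CC[C@@:3]1(C=O)[CH2:6][C:1](C=O)=[N:9][S:8]1` is a single molecule with a five-membered ring of three carbons, one nitrogen and one sulfur. Neither N9 nor S8 carries a formal charge there. C3 is drawn as a stereocentre with one configuration specified.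

A single level serves throughout, B3LYP-D3(BJ)/def2-SVP in the gas phase, for geometries and harmonic frequencies too; in this class two molecules become one; a reaction energy here is the product side's energy less the reactant side's, taken between the separate, relaxed molecules of the two sides. This step's reaction energy: -47.6 kcal/mol in electronic energy, -44.2 kcal/mol with zero-point energy; the correction is +3.4 kcal/mol. Zero-point energy is what vibrations hold even at absolute zero; one molecule made from two has more vibrations than the two had together. Over 22,029 computed steps of every class in which two molecules become one (up to 28 non-hydrogen atoms), +4.5 kcal/mol is the median correction, and from +3.4 kcal/mol to +5.6 kcal/mol lie four in five; for a similar step of a class not counted here: add 4.5 kcal/mol to its electronic reaction energy; margin 1.1 kcal/mol. That count is mostly of cycloadditions, though, and a whole class of any kind can lie outside its margin. For the 792 steps counted in this class alone the correction has a median of +3.8 kcal/mol and spans +3.3 kcal/mol to +4.6 kcal/mol in four cases of five; this step lies inside that range. For a further step of the class: add 3.8 kcal/mol to its electronic reaction energy to obtain the one with zero-point energy; margin 0.8 kcal/mol, as far as that range reaches from the median; the margins told here describe the correction's spread, not the reaction energy's accuracy. On this step the coarser rule gives -43.1 kcal/mol against -44.2 kcal/mol computed: 1.1 kcal/mol apart, inside the coarser rule's margin of 1.1 kcal/mol. The class's rule on this step: -47.6 kcal/mol plus 3.8 kcal/mol gives -43.8 kcal/mol, 0.4 kcal/mol from the computed -44.2 kcal/mol, inside the class's margin of 0.8 kcal/mol; the nearer estimate is the class's. For steps of this kind the more reliable ωB97M-V/def2-TZVP puts the electronic reaction energy about 8 kcal/mol lower than B3LYP-D3(BJ)/def2-SVP does, which would make it about -56 kcal/mol for this step.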